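Bonds first, in `COc1cccc([C:4](=O)[O:2]/[CH:5]=[N:9]/C)c1>>COc1cccc([C:4](=O)[N:9](C)[CH:5]=[O:2])c1`. N9-C4 forms. O2-C4 breaks. The step drawn here, read from left to right, is a Mumm rearrangement. The left-hand molecule is an acyl imidate. C4 is its carbonyl carbon: it carries a carbonyl oxygen, an aryl ring with a methoxy group meta to C4, and a single bond to O2. O2 links C4 to C5, a carbon with one hydrogen, and C5 has a double bond to N9. N9 carries a methyl group, so on this side it has two carbon neighbours, C5 and the methyl carbon. The right-hand molecule is an imide with a methyl group on its nitrogen. N9 has three carbon neighbours there: C4, C5 and the methyl carbon. C5-O2 rises to a double bond and C5-N9 drops to a single bond, so C5, with its one hydrogen, is a formyl carbon. O2 has C5 as its one neighbour on this side, where the reactant gave it two, C4 and C5. The two carbonyl carbons of the product, C4 and C5, are both bonded to N9, and the molecule holds two carbonyl groups where the reactant held one. One set of geometries, optimised at B3LYP-D3(BJ)/def2-SVP, serves both levels; all energies are electronic energies in the gas phase; a reaction energy is the difference between the reactant and the product, each at its lowest located minimum. At B3LYP-D3(BJ)/def2-SVP this step's reaction energy is -19.7 kcal/mol; at ωB97M-V/def2-TZVP it is -18.1 kcal/mol: a shift of +1.6 kcal/mol. Among the 147 steps counted for this class, the shift has a median of +2.3 kcal/mol, eight of ten from +1.5 kcal/mol to +3.1 kcal/mol; this step, one of those counted, lies inside that span. For a further step of this class, the reaction energy at ωB97M-V/def2-TZVP is estimated as the one at B3LYP-D3(BJ)/def2-SVP plus 2.3 kcal/mol, allowing 0.8 kcal/mol, that span's farthest reach from its median; that margin is on the change of level alone. Worked on this step, -19.7 kcal/mol plus 2.3 kcal/mol makes -17.4 kcal/mol; the value computed at ωB97M-V/def2-TZVP is -18.1 kcal/mol, a gap of 0.7 kcal/mol, inside the margin.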